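`C=C[C:6]#[N+:3][O-:1].O=C1CCC[CH:4]=[C:8]1Cl>>C=C[C:6]1=[N:3][O:1][C@:8]2(Cl)C(=O)CCC[C@H:4]12`

`C=C[C:6]#[N+:3][O-:1].C[C:8]1=[CH:4]CCCC1=O>>C=C[C:6]1=[N:3][O:1][C@@:8]2(C)C(=O)CCC[C@@H:4]12`

The two reactions drawn here belong to one class: read from left to right, each is a 1,3-dipolar cycloaddition of a nitrile oxide to an alkene.

The chloro member and the methyl member start from the same nitrile oxide: a vinyl group sits on C6, C6 is triple-bonded to N3, and N3 carries O1, with a formal positive charge on N3 and a formal negative charge on O1. The partner in each case is a six-membered ring ketone with one carbon-carbon double bond, C4-C8. C8 is the alkene carbon attached to the ketone carbon, and C4, at the other end of the double bond, carries a hydrogen. The same bonds change in both reactions. C6-C4 forms and O1-C8 forms, C4-C8 drops to a single bond, and C6-N3 drops from a triple to a double bond. The one change between the two reactions is the group on C8: a chlorine atom in the chloro member, a methyl group in the methyl member. That group sits directly on a reacting atom, the carbon that gains the new bond to O1. Each product is a bicycle: a new five-membered ring of C6, N3, O1, C8 and C4 shares the C4-C8 bond with the six-membered ring. The ketone and the vinyl group remain in place.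

No lower barrier is named where the two lie within 1.0 kcal/mol; a barrier means, for both members, the height above the separated molecules; the numbers compared are electronic energies in the gas phase; one set of geometries, from B3LYP-D3(BJ)/def2-SVP, serves both levels.

The barriers at M06-2X/def2-TZVP are 15.6 kcal/mol for the chloro member and 17.1 kcal/mol for the methyl member; between the two lies a gap of 1.5 kcal/mol, the chloro member being the lower.

At ωB97M-V/def2-TZVP one finds a barrier of 12.7 kcal/mol for the chloro member and of 13.9 kcal/mol for the methyl member, a gap of 1.2 kcal/mol with the chloro member as the lower.

With the change of level the chloro member's barrier moves by -2.9 kcal/mol and the methyl member's by -3.2 kcal/mol: the gap (the methyl member's barrier less the chloro member's) goes from +1.5 kcal/mol to +1.2 kcal/mol and so moves by 0.3 kcal/mol.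

Among 865 counted pairs that 961 reactions of the class form, 3.1 kcal/mol is the median size of a barrier's move and 0.2 kcal/mol that of a gap's; eight of ten gaps move by 0.6 kcal/mol or less; where the gap is called at M06-2X/def2-TZVP, in 479 pairs, the order holds at ωB97M-V/def2-TZVP in 462, turns in none and is too close to call in 17; this pair is one of those counted.

Turning to a further pair of the class, the gap at M06-2X/def2-TZVP carries over to ωB97M-V/def2-TZVP as it is, within 0.6 kcal/mol in eight cases of ten; a single barrier is another matter: its median move, 3.1 kcal/mol, is at least twice the gap's, 0.2 kcal/mol; these numbers leave aside how near either level comes to the truth.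

The gap of this pair moves by 0.3 kcal/mol, which lies within the 0.6 kcal/mol of eight in ten; the order of the two holds, with the chloro member the lower at M06-2X/def2-TZVP as at ωB97M-V/def2-TZVP.

How often such an estimate holds was counted on some computed cases of the class; for further cases it may hold less often.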